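How do I read this step from its structures, and what changes, atom by atom, between its two sides?

Start from the drawing, `O=c1o[cH:6][c:7](C(F)(F)F)[cH:1][cH:9]1.c1csc([C:4]#[CH:5])c1>>O=C1O[C@@H:6]2[C:7](C(F)(F)F)=[CH:1][C@H:9]1[CH:5]=[C:4]2c1cccs1`, where a trifluoromethyl group stands on C7 and a thiophene ring stands on C4. As drawn, from left to right, this step is a Diels-Alder reaction of a 2-pyrone with an alkyne.

The pyrone `O=c1[cH:9][cH:1][c:7](C(F)(F)F)[cH:6]o1` is a ring of six atoms, five carbons and one oxygen. Going round from the carbonyl carbon, you meet the ring oxygen, then C6, C7, C1 and C9, and C9 is bonded back to the carbonyl carbon. C6 carries one hydrogen and is bonded to the ring oxygen; C9 carries one hydrogen and is bonded to the carbonyl carbon. The alkyne `[CH:5]#[C:4]c1cccs1` is terminal: C5 carries one hydrogen, and C4 is joined to the thiophene ring at a carbon next to sulfur.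

The product `O=C1O[C@H:6]2[C:4](c3cccs3)=[CH:5][C@@H:9]1[CH:1]=[C:7]2C(F)(F)F` is a single bicyclic molecule. Two bonds are new in it, C9-C5 and C6-C4, and no atom leaves either partner. The triple bond C5-C4 becomes a double bond. Within the former pyrone ring, C7-C6 drops to a single bond, C9-C1 drops to a single bond, and C1-C7 rises to a double bond.

C6 and C9 are the bridgeheads of the product, and both are stereocentres as drawn. Three bridges link them: the ring oxygen with the carbonyl carbon, C7 with C1, and C4 with C5. C6 is now bonded to the ring oxygen, C7, C4 and one hydrogen; C9 is bonded to the carbonyl carbon, C1, C5 and one hydrogen.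

The geometries come from B3LYP-D3(BJ)/def2-SVP and stay the same at both levels; reaction energies are differences between the separate, relaxed molecules of the two sides; the comparison is of electronic energies in the gas phase. This step's reaction energy is -30.4 kcal/mol at B3LYP/def2-SVP and -39.5 kcal/mol at B3LYP-D3(BJ)/def2-SVP: a shift of -9.1 kcal/mol. Within the class, over 389 counted steps, the shift has its median at -9.0 kcal/mol; -10.6 kcal/mol to -7.8 kcal/mol holds eight of ten; this step, one of those counted, lies inside that span. With a further step of this class in hand, the class's rule gives that step's reaction energy at B3LYP-D3(BJ)/def2-SVP as the one at B3LYP/def2-SVP less 9.0 kcal/mol; 1.6 kcal/mol is the margin (how far that span reaches from its median); it is the shift's spread that the margin measures: how near either level comes to the true value is another matter. This step by the rule: -30.4 kcal/mol less 9.0 kcal/mol comes to -39.4 kcal/mol, against -39.5 kcal/mol at B3LYP-D3(BJ)/def2-SVP; the difference, 0.1 kcal/mol, is inside the margin.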